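In `CC(=O)Oc1cccc[c:3]1[O:1]/[C:9](C)=[N:5]/C>>CC(=O)Oc1cccc[c:3]1[N:5](C)[C:9](C)=[O:1]`, C3-N5 forms. C3-O1 breaks. As drawn, from left to right, this step is a Chapman rearrangement.

The reactant, `C/[N:5]=[C:9](\C)[O:1][c:3]1ccccc1OC(C)=O`, is built on a benzene ring of six carbons, four of which carry hydrogen. The remaining two ring carbons are neighbours, and each bears an oxygen substituent. One of them carries an acetoxy group, whose oxygen joins the ring to an acetyl carbon. That group holds no labelled atom, and it stands unchanged on both sides of the arrow. The second of the two ring carbons is C3. Its ring neighbours are the carbon with the acetoxy group on one side and a carbon with hydrogen on the other. The oxygen on C3 is O1, which links the ring to C9. C9 has three partners: O1 by a single bond, a methyl group, and N5 by a double bond. N5 carries one methyl group beside that double bond and has no bond to the ring in the reactant. The chain C3, O1, C9, N5 holds all the reacting atoms, with O1 and C9 standing between C3 and N5.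

The product, `CC(=O)Oc1cccc[c:3]1[N:5](C)[C:9](C)=[O:1]`, is an amide. Its new bond is C3-N5, and C3 now bears N5 in place of O1. N5 now bears the ring, its methyl group and C9, all by single bonds. C9-N5 drops to a single bond, and O1-C9 rises to a double bond, which leaves O1 as a carbonyl oxygen bonded to C9 alone.

Geometries from B3LYP-D3(BJ)/def2-SVP; on them electronic energies in the gas phase, barriers from the reactant at its lowest located minimum. At M06-2X/def2-TZVP this step's barrier is 43.3 kcal/mol, at ωB97M-V/def2-TZVP 40.0 kcal/mol: a move by -3.3 kcal/mol. The 102 steps of its class computed alike show -3.0 kcal/mol in the median for that change, eight of ten between -3.7 kcal/mol and -2.7 kcal/mol: this step lies inside that span. The barrier at M06-2X/def2-TZVP with the class's median added came within 0.7 kcal/mol of the barrier at ωB97M-V/def2-TZVP in eight of ten or more of these steps: allow for as much on a next step of the class. On this step itself 43.3 kcal/mol with the median added gives 40.3 kcal/mol, 0.3 kcal/mol from the 40.0 kcal/mol at ωB97M-V/def2-TZVP: within that allowance.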